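`c1ccccc1N1C(C([C@@H:6](C1)[C:7]([NH:1][c:8]1cccc[c:3]1OC)=[O:4])=[O:2])=O`

Beside the bond you asked about sit these groups: on C7 the carbonyl oxygen O4 and the ring carbon C6, on N1 the hydrogen H1 and the aromatic carbon C8. Here is the whole molecule: `c1ccccc1N1C(C([C@@H:6](C1)[C:7]([NH:1][c:8]1cccc[c:3]1OC)=[O:4])=[O:2])=O`. The moving part is C7-N1. C8 belongs to a benzene ring with a methoxy group on its neighbour C3, and C6 belongs to a five-membered ring holding the ketone oxygen O2 on the carbon next to C6, another carbonyl further along, and a phenyl group on its nitrogen. The motion is a turn around the carbon-nitrogen bond of an N-aryl amide. The side of O4 is held by H1 at the outset and by C8 at the finish. A neural network potential named OrbMol v2 yielded both geometries and energies.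

A forecaster saw the kind of step, the drawing and a short note on the start, and no number. It read the start as a strained, unusual amide, with the aryl ring pressed beside C6, and the end as the ordinary arrangement. It argued that the end had to lie clearly lower: the crowding between the methoxyaryl ring and the dione ring went away, that aryl ring could lie flat and share electrons with N1, H1 could reach O2 while keeping its contact with the methoxy oxygen, and an aromatic hydrogen could touch O4. It traced the barrier to the lost donation from the nitrogen lone pair into the carbonyl, a donation the aryl group already competed for and the electron-poor acyl side did little to offset. Counted from the raised, strained start, it judged, the climb had to fall well short of the full climb from the stable form, even with the saddle point giving up its hydrogen bonds. At the saddle point it pictured the axis losing its double-bond character and stretching toward a single bond to a pyramidal nitrogen.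

Now for what you asked, the cost of the turn. Barriers count from the first minimum, in gas-phase electronic energy. The path passes through a saddle point 14.2 kcal/mol above the start. The barrier belongs to a single starting conformer. On the barrier the forecaster gave 11.0 kcal/mol, which is 3.2 kcal/mol too low. The second minimum sits 1.6 kcal/mol below the first. On the end minus the start the forecaster gave -6.5 kcal/mol, which is 4.9 kcal/mol too low. The same top sets a barrier of 15.8 kcal/mol for the way back.

Next comes the geometry along the path. C7-N1 measures 1.44 Å at the top, against 1.36 Å at the outset and 1.35 Å at the finish. On the axis at the saddle point the forecaster said 1.43 Å, which is 0.01 Å too short. The angle sum at N1 moves from 358° through about 340° at the top to 360°. At the outset the torsion O4-C7-N1-H1 is about -5°, at the top 54°, at the finish about 170°. The torsion angle O4-C7-N1-C8 runs from about -165° through -74° at the top to about -5°. At the top both groups on N1 lean toward O4, one on each face of the carbonyl plane. The aromatic ring takes part too: C8-N1 turns as well on the way. At the top the tilt about C8-N1, counted from flat, comes to about 35°; it is about 65° at the outset and about 65° at the finish. The forecaster's guess that the methoxyaryl ring would lie flat at the finish did not hold on this path. The group joined through C7-C6 turns as well. C7-C6 runs from 1.53 Å through 1.51 Å at the top to 1.53 Å. OrbMol v2 imitates ωB97M-V/def2-TZVPD. Last comes the contact the forecaster pictured at the ketone oxygen. At the outset the distance H1···O2 is 4.1 Å, at the top 3.1 Å, at the finish 2.1 Å. Just one of the two ways over the top was followed.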